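In `CC(=O)[CH:1]=[N+:3]=[N-:8].CO[C:9]#[CH:2]>>CO[C:9]1=[CH:2][C@@H:1](C(C)=O)[N:3]=[N:8]1`, the bonds to be made are C1-C2 and N8-C9, and no bond is drawn as breaking. The step drawn here, read from left to right, is a 1,3-dipolar cycloaddition of a diazo compound to an alkyne. The diazo compound `CC(=O)[CH:1]=[N+:3]=[N-:8]` is diazoacetone: C1 carries one hydrogen and an acetyl group and is double-bonded to N3, which bears a formal positive charge, while the end atom N8 bears a formal negative charge. The alkyne `[CH:2]#[C:9]OC` is methoxyacetylene, with a hydrogen on C2 and a methoxy group on C9. The new bonds pair the hydrogen-bearing carbon of the alkyne with C1 and its methoxy-bearing carbon with N8. C1-N3 drops to a single bond, and C2-C9 drops to a double bond. The product `CO[C:9]1=[CH:2][C@@H:1](C(C)=O)[N:3]=[N:8]1` contains a five-membered ring that runs C1, C2, C9, N8, N3, and its two nitrogen atoms carry no formal charge. C1 is a stereocentre in the product, drawn as one enantiomer, and bears a hydrogen, the acetyl group, N3 and C2. Every barrier here is an electronic energy at B3LYP-D3(BJ)/def2-SVP; as its zero a barrier has the separated molecules; a solvent model enters by single points alone, on the geometries optimised in the gas phase. This step has a barrier of 14.7 kcal/mol in the gas phase and one of 16.2 kcal/mol in a conductor-like polarizable continuum model of toluene, a shift of +1.5 kcal/mol with the change of medium. Looking at all 739 counted steps of this class, the shift of the barrier has +1.0 kcal/mol as its median and +0.1 kcal/mol to +1.7 kcal/mol as the span of eight in ten; this step belongs to those counted and lies within that span. Turning to a further step of this class, the barrier in the conductor-like model of toluene is estimated as the one in the gas phase plus 1.0 kcal/mol; the margin that goes with the estimate is 0.9 kcal/mol, the span's greatest distance from the median; no error of a continuum model is in that margin, only the spread of the shift; at 0.9 kcal/mol the margin is over half of the median's 1.0 kcal/mol: the rule says which way the barrier shifts rather than how far. Worked through for this step, 14.7 kcal/mol plus 1.0 kcal/mol equals 15.7 kcal/mol, while the conductor-like model of toluene gives 16.2 kcal/mol, and that leaves 0.5 kcal/mol, inside the margin; without the 1.0 kcal/mol of the rule the gap is 1.5 kcal/mol.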